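The diene is `C[C:6]1=[CH:1]C[CH:9]=[CH:2]1`, a five-membered ring with one methyl group. That methyl group stands on C6, which is bonded to C1 and to C2. C1 and C9 are the two ends of the diene, and a ring methylene links them. C1 sits next to the methyl-bearing carbon, whereas C9 sits next to C2, which carries a hydrogen. The second molecule is `C1COC([CH:8]=[O:4])O1`, an aldehyde. Its carbonyl carbon C8 carries a dioxolane ring, and O4 is the carbonyl oxygen.

Which bonds can these two molecules make? The carbonyl group can add across the diene ends in two ways. On the para paths, C9-C8 forms and C1-O4 forms, leading to products such as `C[C:6]1=[CH:2][C@H:9]2C[C@@H:1]1[O:4][C@@H:8]2C1OCCO1`. On the meta paths, C1-C8 forms and C9-O4 forms, leading to products such as `C[C:6]1=[CH:2][C@@H:9]2C[C@H:1]1[C@@H:8](C1OCCO1)[O:4]2`. In each product C8-O4 has dropped to a single bond, and C2-C6 has risen to a double bond. Each orientation comes in an exo and an endo form, which gives four paths: exo para, exo meta, endo para and endo meta. At each transition state the reacting atoms form a ring of six atoms.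

How should the four barriers be ordered? The forecaster reasoned that the methyl group on C6 would push electron density toward C1. It reasoned that C1 would be the most nucleophilic diene carbon and that C8 would be the electrophilic end of the carbonyl group. The forecaster expected that pairing C1 with C8 would put both meta paths below both para paths. Within the meta pair, the forecaster expected that the endo dioxolane would run into the methyl group. The forecaster expected that exo meta would have the lowest barrier of all, with endo meta next. In the para pair no such contact should arise, because C2 would offer only hydrogen. An attraction between the dioxolane and the ring alkene should put endo para below exo para. The forecaster expected that exo para would have the highest barrier of the four.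

The level is ωB97M-V/def2-TZVP//B3LYP-D3(BJ)/def2-SVP in the gas phase, the energies are given in electronic energy and a barrier is counted from the separated molecules, unless something else is named. The blind forecast that the barriers would rise in the order the exo meta path, the endo meta path, the endo para path and the exo para path does not hold: in rising order of the barrier in electronic energy above the separated molecules at ωB97M-V/def2-TZVP//B3LYP-D3(BJ)/def2-SVP in the gas phase: the endo meta path, 12.2 kcal/mol; the exo meta path, 13.4 kcal/mol, and the endo para path, 13.5 kcal/mol, about the same; the exo para path, 15.3 kcal/mol.

What separates the meta pair? In the calculation, the endo meta path is favoured over the exo meta path, of the paths computed. For these two, the barrier in electronic energy above the separated molecules at ωB97M-V/def2-TZVP//B3LYP-D3(BJ)/def2-SVP in the gas phase of the exo meta path lies 1.2 kcal/mol above that of the endo meta path. The para paths stand against that same reference: the barrier in electronic energy above the separated molecules at ωB97M-V/def2-TZVP//B3LYP-D3(BJ)/def2-SVP in the gas phase of the endo para path lies 1.3 kcal/mol above that of the endo meta path. The remaining comparison is this one: the barrier in electronic energy above the separated molecules at ωB97M-V/def2-TZVP//B3LYP-D3(BJ)/def2-SVP in the gas phase of the endo meta path lies 3.1 kcal/mol below that of the exo para path.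

How far have the new bonds come at each saddle point? The bond orders are of Wiberg's kind, in the IAO basis, at B3LYP-D3(BJ)/def2-SVP. The para pair comes first. C9-C8 has covered 54% of the way to its product bond order at the transition state of the exo para path, and C1-O4 has covered 30% of the way to its product bond order. Its partner shows the same two bonds: C9-C8 has covered 56% of the way to its product bond order at the transition state of the endo para path, and C1-O4 has covered 30% of the way to its product bond order. The meta pair forms C1-C8 and C9-O4 instead. C1-C8 has covered 55% of the way to its product bond order at the transition state of the exo meta path, and C9-O4 has covered 27% of the way to its product bond order. For its partner, C1-C8 has covered 55% of the way to its product bond order at the transition state of the endo meta path, and C9-O4 has covered 28% of the way to its product bond order.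

Where does each saddle point stand along its path? The transition state is central in all four paths. The para pair shows a synchronicity of 0.72 at the transition state of the exo para path and a synchronicity of 0.70 at the transition state of the endo para path. The meta pair shows a synchronicity of 0.67 at the transition state of the exo meta path and a synchronicity of 0.68 at the transition state of the endo meta path.

What do the products come to? Closing the first para ring gives a reaction energy of -17.6 kcal/mol in electronic energy between the separate, relaxed molecules of the two sides at ωB97M-V/def2-TZVP//B3LYP-D3(BJ)/def2-SVP in the gas phase on the exo para path. The second para product comes with a reaction energy of -16.7 kcal/mol in electronic energy between the separate, relaxed molecules of the two sides at ωB97M-V/def2-TZVP//B3LYP-D3(BJ)/def2-SVP in the gas phase on the endo para path. On the meta side the calculation has a reaction energy of -17.8 kcal/mol in electronic energy between the separate, relaxed molecules of the two sides at ωB97M-V/def2-TZVP//B3LYP-D3(BJ)/def2-SVP in the gas phase on the exo meta path. Its partner comes to a reaction energy of -17.7 kcal/mol in electronic energy between the separate, relaxed molecules of the two sides at ωB97M-V/def2-TZVP//B3LYP-D3(BJ)/def2-SVP in the gas phase on the endo meta path.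

What do the barriers look like at the level of the geometries? The meta pair has a 7.1 kcal/mol barrier in electronic energy above the separated molecules at B3LYP-D3(BJ)/def2-SVP in the gas phase on the endo meta path. Beside it stands an 8.4 kcal/mol barrier in electronic energy above the separated molecules at B3LYP-D3(BJ)/def2-SVP in the gas phase on the exo meta path. The para pair has an 8.6 kcal/mol barrier in electronic energy above the separated molecules at B3LYP-D3(BJ)/def2-SVP in the gas phase on the endo para path. Its partner shows a 10.1 kcal/mol barrier in electronic energy above the separated molecules at B3LYP-D3(BJ)/def2-SVP in the gas phase on the exo para path.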